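The bonds to be made and broken stand in `C/[CH:3]=[NH+:6]\[C-:7](N)O.C[CH2:1]C>>C[CH2:3][NH:6][C:7](N)(O)[CH:1](C)C`: C7-C1 forms, C3-H1 forms and C1-H1 breaks.

What does each molecule bring to these bonds? In `C/[CH:3]=[NH+:6]\[C-:7](N)O`, N6 carries the formal positive charge and is doubly bonded to C3, which bears a methyl group. C7, next to N6, carries the formal negative charge and bears an amino group and a hydroxyl group. In `C[CH2:1]C`, C1 is the middle carbon of a chain of three, and H1 is one of its hydrogens.

Where do these atoms end up? In the same step, H1 passes from C1 to C3 and C1 ends up bonded to C7, which gives `C[CH2:3][NH:6][C:7](N)(O)[CH:1](C)C`, a molecule drawn with no formal charges.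

At which level was this step located? The saddle point and the minima on both sides were optimised at B3LYP-D3(BJ)/def2-SVP, and every other level here is a single point on those structures. The level is B3LYP-D3(BJ)/def2-SVP in the gas phase and the energies are given in electronic energy, unless something else is named; a barrier is counted from the separated molecules.

Two further levels are at hand. What does going to each of them do to the barrier, and how high does the barrier then stand?

What does M06-2X/def2-TZVP do on these structures? The calculation finds that, in electronic energy in the gas phase, the change from B3LYP-D3(BJ)/def2-SVP to M06-2X/def2-TZVP//B3LYP-D3(BJ)/def2-SVP raises the barrier, counted from the separated molecules, by 5.0 kcal/mol.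

And ωB97M-V/def2-TZVP? On those same geometries, in electronic energy in the gas phase, the change from B3LYP-D3(BJ)/def2-SVP to ωB97M-V/def2-TZVP//B3LYP-D3(BJ)/def2-SVP raises the barrier, counted from the separated molecules, by 3.3 kcal/mol.

How high, then, does each level put the barrier for this saddle point? In the calculation, keeping the structures of the saddle point and of the minima on both sides as B3LYP-D3(BJ)/def2-SVP gave them, the barrier in electronic energy above the separated molecules in the gas phase is 22.3 kcal/mol at B3LYP-D3(BJ)/def2-SVP, 27.3 kcal/mol at M06-2X/def2-TZVP and 25.6 kcal/mol at ωB97M-V/def2-TZVP.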